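Bonds to keep track of in `COC(OC)[C:8]#[N+:3][N-:7]/[CH:2]=[CH:1]/C>>COC(OC)[C:8]1=[N:3][N:7]=[CH:2][C@H:1]1C`: C8-C1 has to be made, and no bond is cut outright.

The step drawn here, read from left to right, is a 1,5-electrocyclisation of an N-vinyl nitrile imine.

Left side, `C/[CH:1]=[CH:2]/[N-:7][N+:3]#[C:8]C(OC)OC`: an open chain with two formal charges, plus on N3 and minus on N7. C8 is triply bonded to N3, N3 singly to N7, N7 singly to C2, and C2 doubly to C1, with that double bond drawn trans. C8 has one substituent, a carbon bearing one hydrogen and two methoxy groups. C2 carries a hydrogen; C1 carries a hydrogen and a methyl group.

Right side, `COC(OC)[C:8]1=[N:3][N:7]=[CH:2][C@H:1]1C`: a neutral molecule built on a five-membered ring with two adjacent nitrogens. The ring runs C8, N3, N7, C2, C1, and the new C8-C1 bond closes it. C8-N3 is drawn double here, where the left side has it triple. N7-C2 rises to a double bond. C2-C1 drops to a single bond. C1 now has four different neighbours, namely C8, C2, the methyl group and a hydrogen, and it is drawn as a stereocentre with one configuration.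

Reaction energies are differences between the reactant and the product, each at its lowest located minimum; the comparison is of electronic energies in the gas phase; one set of geometries, optimised at B3LYP-D3(BJ)/def2-SVP, serves both levels.

From B3LYP/def2-SVP to B3LYP-D3(BJ)/def2-SVP this step's reaction energy goes from -37.4 kcal/mol to -39.5 kcal/mol: the reaction energy shifts by -2.1 kcal/mol.

For this class (153 counted steps), the shift has its median at -1.8 kcal/mol; -2.5 kcal/mol to -0.8 kcal/mol holds eight of ten; this step is among those counted and lies inside that span.

For a further step in this class, the reaction energy at B3LYP-D3(BJ)/def2-SVP is estimated as the one at B3LYP/def2-SVP less 1.8 kcal/mol, usually to within 1.0 kcal/mol, that span's farthest reach from its median; the margin tells how well the one level can stand in for the other in this class, not how accurate either is; the margin, 1.0 kcal/mol, is more than half of the median's 1.8 kcal/mol: the rule tells which way the reaction energy shifts rather than by how much.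

For this step the rule yields -37.4 kcal/mol less 1.8 kcal/mol, that is -39.2 kcal/mol; the value computed at B3LYP-D3(BJ)/def2-SVP is -39.5 kcal/mol; the difference, 0.3 kcal/mol, is inside the margin; taken over unchanged, the value at B3LYP/def2-SVP would lie 2.1 kcal/mol from the one at B3LYP-D3(BJ)/def2-SVP.

How often such an estimate holds was counted on some computed cases of the class; for further cases it may hold less often.

On the same geometries the more reliable ωB97M-V/def2-TZVP gives this step a reaction energy of -51.3 kcal/mol.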